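`COC(=O)[N:9]=[N+:2]=[N-:1].CS(=O)(=O)[C:8](C)=[CH2:7]`

Right, everyone, eyes on the board. Look with me at the ring of five reacting atoms at the saddle point, N9, N2, N1, C8 and C7, the atoms in which the bonds change in this step: `COC(=O)[N:9]=[N+:2]=[N-:1].CS(=O)(=O)[C:8](C)=[CH2:7]>>COC(=O)[N:9]1[N:2]=[N:1][C@@:8](C)(S(C)(=O)=O)[CH2:7]1`.

As drawn, from left to right, this step is a 1,3-dipolar cycloaddition of an azide to an alkene.

What can you read off the left side? `COC(=O)[N:9]=[N+:2]=[N-:1]` is the azide, a chain of three nitrogens, N9, N2 and N1, with the methoxycarbonyl group on N9. `[CH2:7]=[C:8](C)S(C)(=O)=O` is the alkene: C7 is the methylene end, and C8 carries a methyl group and the methylsulfonyl group. Which bonds must form? N9-C7 is one new bond, and N1-C8 is the other. What else can you see change in the drawing? N9-N2 drops to a single bond, and C7-C8 drops to a single bond. In the product, C8 still carries its methyl and methylsulfonyl groups, and N9 still carries the methoxycarbonyl group.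

Where do the structures come from? You have the saddle point and the minima on both sides optimised at B3LYP-D3(BJ)/def2-SVP. Those structures then serve for single points at two other levels. Two questions are open for you now. How high is the barrier at each of these levels? And how far apart do the numbers lie?

From here on, read every energy as electronic energy at B3LYP-D3(BJ)/def2-SVP in the gas phase unless the sentence names something else, and every barrier as measured from the separated molecules.

Take the shifts before the barriers. In the calculation, from B3LYP-D3(BJ)/def2-SVP to B3LYP/6-31G(d)//B3LYP-D3(BJ)/def2-SVP the barrier, counted from the separated molecules, rises by 7.3 kcal/mol; both barriers are in electronic energy in the gas phase. And the remaining level? Here, from B3LYP-D3(BJ)/def2-SVP to ωB97X-D/def2-SVP//B3LYP-D3(BJ)/def2-SVP the barrier, counted from the separated molecules, rises by 5.0 kcal/mol; both barriers are in electronic energy in the gas phase.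

Now the barriers themselves, in the same order of levels, opening with the level of the optimisation: one set of structures, the saddle point and the minima on both sides as optimised at B3LYP-D3(BJ)/def2-SVP, gives a barrier in electronic energy above the separated molecules in the gas phase of 12.3 kcal/mol at B3LYP-D3(BJ)/def2-SVP, 19.6 kcal/mol at B3LYP/6-31G(d) and 17.3 kcal/mol at ωB97X-D/def2-SVP.

What about the two ends of the path, the separate molecules on the left against `COC(=O)N1C[C@](C)(S(C)(=O)=O)N=N1`? The calculation gives a reaction energy between the separate, relaxed molecules of the two sides, in electronic energy at B3LYP-D3(BJ)/def2-SVP in the gas phase that comes to -32.5 kcal/mol. Next comes a reaction energy between the separate, relaxed molecules of the two sides, in electronic energy at B3LYP/6-31G(d)//B3LYP-D3(BJ)/def2-SVP in the gas phase that comes to -25.0 kcal/mol. Then you have a reaction energy between the separate, relaxed molecules of the two sides, in electronic energy at ωB97X-D/def2-SVP//B3LYP-D3(BJ)/def2-SVP in the gas phase that comes to -37.7 kcal/mol. Outside that comparison, ωB97M-V/def2-TZVP, which benchmarks usually find more accurate, gives this step a barrier of 20.1 kcal/mol and a reaction energy of -31.9 kcal/mol on the same geometries.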